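`F[C:6][F:7].F[C:3]#[C:9]c1ccccc1`

The question is which bonds change when this carbene meets this alkyne, and where the step stands among the steps of its class.

The reacting carbon of the carbene, C6, bears two fluorines, one of them F7, and nothing else. In the alkyne each of the two reacting carbons bears one group: C3 a fluorine, C9 a phenyl ring. The step as drawn is `F[C:6][F:7].F[C:3]#[C:9]c1ccccc1>>F[C@:6]1([F:7])[C:3](F)=[C:9]1c1ccccc1`. The step drawn here, read from left to right, is an addition of a singlet carbene to an alkyne (a cyclopropene forms).

On the left stand two molecules: the carbene `F[C:6][F:7]`, a lone carbon with two bonds, and the alkyne `F[C:3]#[C:9]c1ccccc1`, in which C3 and C9 are joined by a triple bond. On the right stands one molecule, `F[C:3]1=[C:9](c2ccccc2)[C:6]1(F)[F:7]`, with a ring of three carbons: C6, C3 and C9. Two bonds are new on the product side, C6-C3 and C6-C9, and both belong to the carbene carbon, which has four bonds in the product. None breaks. The triple bond C3-C9 of the alkyne is a double bond in the ring. C6 is the one ring atom outside that double bond.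

Only the level of the energy changes: the geometries are those of B3LYP-D3(BJ)/def2-SVP; the energies are electronic, in the gas phase; by reaction energy is meant the difference between the separate, relaxed molecules of the two sides. This step's reaction energy is -62.6 kcal/mol at M06-2X/def2-TZVP and -60.4 kcal/mol at ωB97M-V/def2-TZVP; the shift is +2.2 kcal/mol. In this class, with 239 steps counted, the median shift is +2.7 kcal/mol, with eight of ten between +1.9 kcal/mol and +3.4 kcal/mol; among those counted, this step lies inside that span. For a further step of this class, the estimate of the reaction energy at ωB97M-V/def2-TZVP is the value at M06-2X/def2-TZVP plus 2.7 kcal/mol, allowing 0.8 kcal/mol (how far the span above reaches from its median); it is the shift's spread that the margin measures: how near either level comes to the true value is another matter. For this step the rule yields -62.6 kcal/mol plus 2.7 kcal/mol, that is -59.9 kcal/mol; at ωB97M-V/def2-TZVP the calculation gives -60.4 kcal/mol; the difference, 0.5 kcal/mol, is inside the margin.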